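Student: Which bonds change in this step, `Br[c:1]1o[cH:3][cH:6][cH:7]1.C[C:5](C(=O)C(F)(F)F)=[CH2:2]>>C[C@@:5]1(C(=O)C(F)(F)F)[C@:1]2(Br)O[C@@H:3]([CH:6]=[CH:7]2)[CH2:2]1`, and how does the change unfold?

Tutor: Two new bonds have to form: C1-C5 and C3-C2. No bond is lost altogether, yet the drawing shows a reshuffling around them. C1-C7 drops to a single bond, C6-C3 drops to a single bond, and C5-C2 drops to a single bond, while C7-C6 rises to a double bond. In the product, the ring oxygen bridges C1 and C3.

The step drawn here, read from left to right, is a Diels-Alder reaction.

Let us name the players. Partner A is `Br[c:1]1[cH:7][cH:6][cH:3]o1`, which bears C1, C3, C6 and C7, and partner B is `[CH2:2]=[C:5](C)C(=O)C(F)(F)F`, which bears C2 and C5.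

Now look at what sits on the reacting atoms. C1 carries the bromine, and C3 carries a hydrogen; both are bonded to the ring oxygen. C5 carries a methyl group and the trifluoroacetyl group, and C2 is a methylene end. The new bond C1-C5 therefore joins two carbons that bear no hydrogen, and C3-C2 joins two carbons that do. That leaves some open questions. Do the two new bonds grow at one pace? Where on the path does the saddle point lie? Which partner hands electrons to the other?

Go to the transition state, which is exo, with the reacting atoms in a ring of six atoms. The optimised structure has C1-C5 at 2.75 Å and C3-C2 at 1.85 Å at the transition state. To judge how far each bond has come, we need a yardstick: by bond order is meant the Wiberg bond order in the IAO basis, by charge the IAO charge, at B3LYP-D3(BJ)/def2-SVP. On that scale the saddle point carries a C1-C5 bond order of 0.16 at the transition state and a C3-C2 bond order of 0.59. C1-C5 has made 18% of its change in bond order, while C3-C2 has made 61% of its change in bond order. As for the sequence, along the path C1-C5 lags behind C3-C2, and the path has a single stage.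

And the position on the path? The two forming bonds have made 39% of their change in bond order on average at the transition state, and the saddle point is early.

What motion carries the system across? The saddle point has a single imaginary frequency of 383i cm-1, and of the stretching of the two forming bonds in the imaginary mode, C3-C2 makes up 88%.

Next, the electrons. In the calculation, partner A has given up 0.22 e of charge at the transition state. The frontier orbitals stand beside that charge flow: the gap from the HOMO of partner A to the LUMO of partner B at B3LYP-D3(BJ)/def2-SVP, 3.8 eV, is smaller than the gap from the HOMO of partner B to the LUMO of partner A at B3LYP-D3(BJ)/def2-SVP, 7.7 eV.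

Now for the energies, and here is the convention: the setting, unless another is named: electronic energy, ωB97M-V/def2-TZVP//B3LYP-D3(BJ)/def2-SVP, the gas phase, with a barrier measured from the separated molecules.

How high is the climb? The calculation gives a 19.2 kcal/mol barrier in electronic energy above the separated molecules at ωB97M-V/def2-TZVP//B3LYP-D3(BJ)/def2-SVP in the gas phase.

What does it cost to bend each partner into shape, and what comes back from their contact? Here, the 16.1 kcal/mol of electronic energy to distort partner A, the 15.4 kcal/mol of electronic energy to distort partner B and the electronic interaction energy of -19.1 kcal/mol between them add up to the barrier of 12.4 kcal/mol in electronic energy above the separated molecules at B3LYP-D3(BJ)/def2-SVP in the gas phase.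

Where does the step end? The path closes with a reaction energy of -10.8 kcal/mol in electronic energy between the separate, relaxed molecules of the two sides at ωB97M-V/def2-TZVP//B3LYP-D3(BJ)/def2-SVP in the gas phase.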